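`CC(C)/[CH:2]=[S+:7]/[O-:4].CS(=O)(=O)[C:6](C)=[CH2:8]>>CC(C)[C@@H:2]1[S:7][O:4][C@:6](C)(S(C)(=O)=O)[CH2:8]1`

`CC(C)/[CH:2]=[S+:7]/[O-:4].C[C:6](C=O)=[CH2:8]>>CC(C)[C@H:2]1[S:7][O:4][C@@:6](C)(C=O)[CH2:8]1`

One class holds both reactions shown: taken from left to right as drawn, either one is a 1,3-dipolar cycloaddition of a sulfine (a thiocarbonyl oxide) to an alkene.

One swap separates the two: the methylsulfonyl member has a methylsulfonyl group on C6 where the formyl member has a formyl group. Left-hand side of both members: a sulfine and an alkene. In the sulfine, C2 carries an isopropyl group and one hydrogen and is double-bonded to S7; S7 is formally positive, and O4, bonded to S7, is formally negative. In the alkene, C6 is double-bonded to the methylene end C8 and carries a methyl group plus the varied group. Right-hand side of both members: one molecule, a five-membered ring running C2, S7, O4, C6, C8, with no formal charges. Changes, read off the drawing: C2-C8 forms, and O4-C6 forms. C2-S7 drops to a single bond, and C8-C6 drops to a single bond. Now the place of the varied group. In the methylsulfonyl member its sulfur is bonded straight to C6; in the formyl member its carbonyl carbon is. On the left C6 is an alkene carbon, on the right a ring carbon bonded to O4 and C8. On both sides, then, the group stands directly on an atom whose bonds change.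

Structures are not part of the comparison: reactants and products are those optimised at B3LYP-D3(BJ)/def2-SVP for both levels; both reaction energies are defined alike: the difference between the separate, relaxed molecules of the two sides, with the left-hand side subtracted; only the level changes; the reaction energies stay electronic and in the gas phase; which member has the lower, that is the more negative, reaction energy is said only for differences above 1.0 kcal/mol.

For the reaction energy at B3LYP-D3(BJ)/def2-SVP the calculation returns -50.4 kcal/mol for the methylsulfonyl member and -42.4 kcal/mol for the formyl member, so that the methylsulfonyl member lies 8.0 kcal/mol lower.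

At B3LYP-D3(BJ)/def2-TZVP the reaction energy of the methylsulfonyl member is -28.3 kcal/mol and that of the formyl member -23.8 kcal/mol; the methylsulfonyl member's reaction energy is the lower of the two, by 4.5 kcal/mol.

The formyl member's reaction energy less the methylsulfonyl member's equals the energy of an exchange on paper, in which the formyl member's reaction runs forwards and the methylsulfonyl member's backwards.

From B3LYP-D3(BJ)/def2-SVP to B3LYP-D3(BJ)/def2-TZVP, +22.1 kcal/mol is the shift of the methylsulfonyl member's reaction energy and +18.6 kcal/mol that of the formyl member's; the difference was +8.0 kcal/mol and becomes +4.5 kcal/mol: a change of 3.5 kcal/mol.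

For this class the count runs over 480 pairs, which draw on 376 reactions: the median sizes are 18.3 kcal/mol for the shift of a reaction energy and 0.6 kcal/mol for the change of a difference; in eight pairs out of ten the change stays at 1.5 kcal/mol or less; a lower member is named at B3LYP-D3(BJ)/def2-SVP in 374 pairs; at B3LYP-D3(BJ)/def2-TZVP that member stays lower in 329, gives way in 2, and the call is too close in 43; this pair is part of that count.

Looking ahead to the next pair of this class, estimate the difference at B3LYP-D3(BJ)/def2-TZVP by the one at B3LYP-D3(BJ)/def2-SVP; eight times out of ten the two lie within 1.5 kcal/mol; the lower member stays the lower in 329 of 374 pairs that can be ranked; the 0.6 kcal/mol of a difference compares with 18.3 kcal/mol for a reaction energy on its own: at least double; whether either level is right in itself, these counts do not say.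

This pair: a change of 3.5 kcal/mol in the difference, outside the 1.5 kcal/mol that covers eight pairs in ten; the ranking is the same both times: the methylsulfonyl member lies lower at B3LYP-D3(BJ)/def2-SVP and at B3LYP-D3(BJ)/def2-TZVP.

How often such an estimate holds was counted on some computed cases of the class; for further cases it may hold less often.

On the same geometries the more reliable ωB97M-V/def2-TZVP gives reaction energies of -37.9 kcal/mol for the methylsulfonyl member and -34.5 kcal/mol for the formyl member.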